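What sits on and next to the reacting atoms of `Cl[C:8]([CH:4]=[C:2]=[O:1])=[O:7].C[C:10](C(F)(F)F)=[O:3]>>C[C@:10]1(C(F)(F)F)[O:7][C:8](Cl)=[CH:4][C:2](=[O:1])[O:3]1`? In `[O:1]=[C:2]=[CH:4][C:8](=[O:7])Cl` a chain of three carbons runs from C8 through C4 to C2. C8 carries a chlorine and a doubly bonded oxygen, O7, and this end of the molecule is an acid chloride. C4 carries one hydrogen and stands between the two other carbons of the chain. C2 is the ketene carbon, doubly bonded to C4 on one side and to O1 on the other.

And what does the partner bring? In `C[C:10](=[O:3])C(F)(F)F` the ketone carbon C10 carries a methyl group and a trifluoromethyl group, and its oxygen, O3, carries nothing further. Both groups stand directly on a reacting atom.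

What kind of step joins these two molecules?

As drawn, from left to right, this step is a [4+2] cycloaddition of an alpha-oxoketene with a carbonyl compound to a 1,3-dioxin-4-one.

Which new bonds join the molecules? Two bonds form, each running from one partner to the other. O7-C10 forms between the acid chloride oxygen and the ketone carbon. C2-O3 forms between the ketene carbon and the ketone oxygen. No bond breaks as drawn.

What becomes of the bonds already there? O7-C8 drops to a single bond. C10-O3 drops to a single bond. C4-C2 drops to a single bond. C8-C4 rises to a double bond. O1 stands doubly bonded to C2 on both sides of the arrow.

What does the product look like? It holds a six-membered ring. Going round it, the atoms run C10, O7, C8, C4, C2, O3 and back to C10. C8 keeps its chlorine and C4 keeps its hydrogen, and C2 is now a ring carbonyl carbon bearing O1. C10 is bonded to two ring oxygens, O7 and O3, and still carries its methyl group and its trifluoromethyl group. With these four different substituents C10 is a stereocentre, drawn here in one configuration. The chlorine, the methyl group and the trifluoromethyl group stay where they stood, on atoms of the new ring.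

Counted from the complex of the two partners, the energies are electronic, at B3LYP-D3(BJ)/def2-SVP in the gas phase; how far a bond has come is measured by the share made of its change in Wiberg bond order from end to end of the path. The step has a barrier of 9.3 kcal/mol and a reaction energy of -11.9 kcal/mol. At the saddle point O7-C10 measures 2.06 Å (bond order 0.23) and C2-O3 measures 1.87 Å (bond order 0.36).

There the two forming bonds have come 31% of their way on the mean; in its class, 136 steps computed alike, the median is 24% and eight of ten lie between 19% and 32%: this step lies at the upper edge of that span, within a point of its end. These steps split at their median reaction energy, -22.6 kcal/mol: the more downhill half has its saddle points at a median of 22%, the other half at 27%: in this class the bonds have come less far at the saddle points of the more downhill steps; this step is of the less downhill half. Taken class by class, 154 classes computed alike: the classes' saddle points lie at a median of 26% in the third with the most downhill median reaction energies (-108.0 kcal/mol to -35.0 kcal/mol), 39% in the middle third, 51% in the third at the uphill end (-10.0 kcal/mol to +38.3 kcal/mol); this step's class, at -22.6 kcal/mol, belongs to the middle third; for related steps textbooks know this direction, the more downhill the earlier the saddle point, as the Hammond postulate. In this step's class the bonds have come within 8 points of the class's median in eight of ten or more of the steps: so much to allow for on a next step of the class; less far the more downhill that next step is.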